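I look at the drawing before anything else: `C/[N:7]=[N+:5](\C)[N-:1]C(=O)C(F)(F)F.CO/[CH:4]=[CH:9]/C>>CO[C@H:4]1[N:1](C(=O)C(F)(F)F)[N:5](C)[N:7](C)[C@@H:9]1C`.

On the left, N7 carries a methyl group and a double bond to N5. N5 carries a methyl group too, and the formal positive charge. N1 carries the formal negative charge, and next to it stands a carbonyl group with a trifluoromethyl group on its carbon. In the alkene, C4 carries the methoxy group and C9 carries a methyl group. On the right, N7-C9 is a new bond and N1-C4 is a new bond. So two bonds form. C9-C4 drops to a single bond, and N7-N5 drops to a single bond. C4, N1, N5, N7 and C9 now make a ring of five atoms.

As drawn, from left to right, this step is a 1,3-dipolar cycloaddition of an azimine to an alkene.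

I now ask three things. How high is the climb to the saddle point? From where do I count it? How far does the figure move when the level of theory or the surroundings change?

I fix the convention now. Barriers are counted from the separated molecules; unless something else is named they are given in electronic energy, in the gas phase, at ωB97M-V/def2-TZVP//B3LYP-D3(BJ)/def2-SVP. On that count the calculation finds a barrier of 15.0 kcal/mol in electronic energy above the separated molecules at ωB97M-V/def2-TZVP//B3LYP-D3(BJ)/def2-SVP in the gas phase.

That is one zero. The two partners can also sit together in a complex, and I can count from the minimum there. From that complex the climb comes out as a barrier of 21.4 kcal/mol in electronic energy above the complex of the two partners at ωB97M-V/def2-TZVP//B3LYP-D3(BJ)/def2-SVP in the gas phase.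

How far apart do the two zeros lie on the geometry's own level? Counted from the complex of the two partners the barrier in electronic energy at B3LYP-D3(BJ)/def2-SVP in the gas phase is 9.3 kcal/mol higher than counted from the separated molecules. One caution: in a basis of this size each partner borrows the other's basis functions once the two are close, which lowers the complex and the transition state by a few kcal/mol against the separated molecules (basis-set superposition).

I leave the zero there and turn to the level of theory. I keep the geometries fixed and change the level alone. On the geometries optimised at B3LYP-D3(BJ)/def2-SVP, the saddle point's and those of the minima on both sides, the barrier in electronic energy above the separated molecules in the gas phase comes to 6.2 kcal/mol at B3LYP-D3(BJ)/def2-SVP, 16.9 kcal/mol at B3LYP/6-31G(d), 12.8 kcal/mol at M06-2X/6-311+G(d,p), 6.7 kcal/mol at PBE0-D3(BJ)/def2-SVP and 15.0 kcal/mol at ωB97M-V/def2-TZVP.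

I check each shift against the geometry's own level, one at a time. Going from B3LYP-D3(BJ)/def2-SVP to B3LYP/6-31G(d)//B3LYP-D3(BJ)/def2-SVP, in electronic energy in the gas phase, raises the barrier, counted from the separated molecules, by 10.6 kcal/mol. Then I turn to the other two: going from B3LYP-D3(BJ)/def2-SVP to M06-2X/6-311+G(d,p)//B3LYP-D3(BJ)/def2-SVP, in electronic energy in the gas phase, raises the barrier, counted from the separated molecules, by 6.6 kcal/mol, and going from B3LYP-D3(BJ)/def2-SVP to PBE0-D3(BJ)/def2-SVP//B3LYP-D3(BJ)/def2-SVP, in electronic energy in the gas phase, moves the barrier, counted from the separated molecules, by 0.4 kcal/mol, which counts as about the same.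

One setting remains, the surroundings. I take the two models of one solvent, then the two models of the other. Going from the gas phase to a conductor-like polarizable continuum model of acetonitrile at B3LYP-D3(BJ)/def2-SVP, in electronic energy, raises the barrier, counted from the separated molecules, by 4.0 kcal/mol, and going from the gas phase to the SMD (solvation model based on density) continuum model of acetonitrile at B3LYP-D3(BJ)/def2-SVP, in electronic energy, raises the barrier, counted from the separated molecules, by 3.2 kcal/mol. Next, going from the gas phase to a conductor-like polarizable continuum model of toluene at B3LYP-D3(BJ)/def2-SVP, in electronic energy, raises the barrier, counted from the separated molecules, by 2.3 kcal/mol, and going from the gas phase to the SMD (solvation model based on density) continuum model of toluene at B3LYP-D3(BJ)/def2-SVP, in electronic energy, moves the barrier, counted from the separated molecules, by 0.9 kcal/mol, which counts as about the same.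

Where does the step lead? The path shows a -26.3 kcal/mol reaction energy in electronic energy between the minima at the two ends of the path at B3LYP-D3(BJ)/def2-SVP in the gas phase. It also shows a -29.8 kcal/mol reaction energy in electronic energy between the minima at the two ends of the path at ωB97M-V/def2-TZVP//B3LYP-D3(BJ)/def2-SVP in the gas phase. The path computed for this step runs through the endo saddle point. Endo and exo go by the alkene's methyl group here, and not by its ether group.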